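`[CH2:1]=[N+:7]=[N-:6].COC(=O)[C:8]1=[CH:5]C(=O)C=CC1=O>>COC(=O)[C@@:8]12C(=O)C=CC(=O)[C@@H:5]1[CH2:1][N:7]=[N:6]2`

`[CH2:1]=[N+:7]=[N-:6].CC(=O)[C:8]1=[CH:5]C(=O)C=CC1=O>>CC(=O)[C@@:8]12C(=O)C=CC(=O)[C@@H:5]1[CH2:1][N:7]=[N:6]2`

The two reactions shown share their class: either one, taken from left to right as drawn, is a 1,3-dipolar cycloaddition of a diazo compound to an alkene.

Same in both: the methoxycarbonyl member and the acetyl member each have diazomethane on the left-hand side, with methylene carbon C1, central nitrogen N7 and terminal nitrogen N6, beside a six-membered quinone ring whose C5-C8 is a double bond. In diazomethane as drawn, N7 carries a formal plus charge and N6 a formal minus charge. The right-hand side of each reaction is a single molecule with two rings sharing C5-C8: the six-membered ring of the quinone and a new five-membered ring made of C1, N7, N6, C8 and C5. That molecule has two bonds the left-hand side lacks: C1-C5 forms, and N6-C8 forms. No link between two atoms is gone altogether. What is lost is double-bond order: C5-C8 drops to a single bond, and C1-N7 drops to a single bond. The formal charges on N7 and N6 are gone too.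

The one changed group is on C8: a methoxycarbonyl group in the methoxycarbonyl member, an acetyl group in the acetyl member. Its carbonyl carbon is bonded directly to C8 on both sides, so the group sits on an atom whose bonds change. On the left-hand side that puts it next to C5. On the right-hand side it is next to both C5 and N6, and C8 carries four single bonds.

Which member has the lower, that is the more negative, reaction energy is said only for differences above 1.0 kcal/mol; reactants and products keep the structures optimised at B3LYP-D3(BJ)/def2-SVP, where their harmonic frequencies are computed as well; a reaction energy is, for both members, the difference between the separate, relaxed molecules of the two sides, left-hand side subtracted from right-hand side; what is compared throughout is the reaction energy at B3LYP-D3(BJ)/def2-SVP in the gas phase; each free energy is that of ideal gases at 1 atm and 298.15 K; a product that is one molecule has less free motion than the two reactants had, and only the free energy counts that loss of entropy.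

In electronic energy, -27.0 kcal/mol is computed as the reaction energy of the methoxycarbonyl member, -29.1 kcal/mol as that of the acetyl member; the acetyl member's reaction energy is the lower of the two, by 2.1 kcal/mol.

In free energy the methoxycarbonyl member shows a reaction energy of -9.9 kcal/mol, the acetyl member one of -11.8 kcal/mol; the two differ by 1.9 kcal/mol, with the acetyl member the lower.

Subtracting the methoxycarbonyl member's reaction energy from the acetyl member's gives the energy of a formal exchange: the acetyl member's reaction forwards, the methoxycarbonyl member's backwards.

As the kind of energy changes, the methoxycarbonyl member's reaction energy shifts by +17.1 kcal/mol, the acetyl member's by +17.3 kcal/mol; the difference between the two changes by 0.2 kcal/mol, from -2.1 kcal/mol to -1.9 kcal/mol.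

From 150 reactions of this class 132 pairs were formed and counted: a reaction energy shifts by 17.9 kcal/mol in the median, a difference by 0.4 kcal/mol (sizes only); eight in ten differences change by 0.8 kcal/mol at most; for the 92 pairs that can be ranked in electronic energy, the ranking in free energy is the same in 81, reversed in none and too close to call in 11; this pair is part of that count.

For a pair of the class that was not counted, carry the difference in electronic energy over unchanged; eight times out of ten the difference in free energy lies within 0.8 kcal/mol of that; in 81 of the 92 ranked pairs the lower member stays the same; single reaction energies are shifted at least twice as much, 17.9 kcal/mol against 0.4 kcal/mol in the median; what is measured is the change of the kind of energy, not the error of the harmonic treatment.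

This pair: a change of 0.2 kcal/mol in the difference, within the 0.8 kcal/mol that covers eight pairs in ten; in electronic energy as in free energy, the lower reaction energy belongs to the acetyl member.

How often such an estimate holds was counted on some computed cases of the class; for further cases it may hold less often.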